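Ring first: at the saddle point of `COC(=O)[CH:3]=[N+:7]=[N-:8].CC(=O)OC[C:4]#[C:6]C>>COC(=O)[C@H:3]1[N:7]=[N:8][C:6](C)=[C:4]1COC(C)=O` the reacting atoms C3, N7, N8, C6 and C4 form a ring of five atoms. The step drawn here, read from left to right, is a 1,3-dipolar cycloaddition of a diazo compound to an alkyne.

Reading the drawing: C3 carries the ester group and one hydrogen and is bonded to N7, and N8 is the end of the diazo chain. C4 carries the acetoxymethyl group, C6 carries the methyl group, and a triple bond joins the two. Two bonds form, C3-C4 and N8-C6, while C3-N7 drops to a single bond and C4-C6 drops to a double bond. The carbonyl group on C3 is s-trans at the saddle point.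

The saddle point and the minima on both sides were optimised at B3LYP-D3(BJ)/def2-SVP in the gas phase, and every other level here is a single point on those geometries. How high is the barrier to closing this ring at the geometry's own level? What does each other level give, and how far is each from that first value?

For these notes, unless the sentence names something else, read every energy as electronic energy at B3LYP-D3(BJ)/def2-SVP in the gas phase and every barrier as measured from the separated molecules. The starting value is a 12.5 kcal/mol barrier above the separated molecules, in electronic energy at B3LYP-D3(BJ)/def2-SVP in the gas phase. On those geometries, the same functional on another basis set gives an 11.6 kcal/mol barrier above the separated molecules, in electronic energy at B3LYP-D3(BJ)/6-31G(d)//B3LYP-D3(BJ)/def2-SVP in the gas phase. That basis set under another functional yields a 15.9 kcal/mol barrier above the separated molecules, in electronic energy at M06-2X/6-31G(d)//B3LYP-D3(BJ)/def2-SVP in the gas phase. Back on the first basis set, a third functional brings a 12.5 kcal/mol barrier above the separated molecules, in electronic energy at PBE0-D3(BJ)/def2-SVP//B3LYP-D3(BJ)/def2-SVP in the gas phase. The last single point brings a 21.2 kcal/mol barrier above the separated molecules, in electronic energy at ωB97X-D/def2-TZVP//B3LYP-D3(BJ)/def2-SVP in the gas phase.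

Now the product side of the step. The geometry's own level has a -50.0 kcal/mol reaction energy between the separate, relaxed molecules of the two sides, in electronic energy at B3LYP-D3(BJ)/def2-SVP in the gas phase. Next in the same order stands a -53.1 kcal/mol reaction energy between the separate, relaxed molecules of the two sides, in electronic energy at B3LYP-D3(BJ)/6-31G(d)//B3LYP-D3(BJ)/def2-SVP in the gas phase. The third value is a -54.7 kcal/mol reaction energy between the separate, relaxed molecules of the two sides, in electronic energy at M06-2X/6-31G(d)//B3LYP-D3(BJ)/def2-SVP in the gas phase. The fourth is a -57.5 kcal/mol reaction energy between the separate, relaxed molecules of the two sides, in electronic energy at PBE0-D3(BJ)/def2-SVP//B3LYP-D3(BJ)/def2-SVP in the gas phase. The closing entry is a -48.8 kcal/mol reaction energy between the separate, relaxed molecules of the two sides, in electronic energy at ωB97X-D/def2-TZVP//B3LYP-D3(BJ)/def2-SVP in the gas phase.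

Back to the barrier, for the shifts, level by level in that order. To begin, set against B3LYP-D3(BJ)/def2-SVP, B3LYP-D3(BJ)/6-31G(d)//B3LYP-D3(BJ)/def2-SVP moves the barrier, counted from the separated molecules, by 0.9 kcal/mol: the two values count as about the same; both barriers are in electronic energy in the gas phase. Next, set against B3LYP-D3(BJ)/def2-SVP, M06-2X/6-31G(d)//B3LYP-D3(BJ)/def2-SVP raises the barrier, counted from the separated molecules, by 3.4 kcal/mol; both barriers are in electronic energy in the gas phase. For the third single point, set against B3LYP-D3(BJ)/def2-SVP, PBE0-D3(BJ)/def2-SVP//B3LYP-D3(BJ)/def2-SVP moves the barrier, counted from the separated molecules, by 0.0 kcal/mol: the two values count as about the same; both barriers are in electronic energy in the gas phase. And for the remaining one, set against B3LYP-D3(BJ)/def2-SVP, ωB97X-D/def2-TZVP//B3LYP-D3(BJ)/def2-SVP raises the barrier, counted from the separated molecules, by 8.7 kcal/mol; both barriers are in electronic energy in the gas phase.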